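The bonds to make and break, by atom label, come straight from this drawing: `C[c:5]1[c:3](O)[c:1](N)[nH:2][c:6]1C>>C[C:5]1=[C:3](O)[C:1]2(N)[C:6]1(C)[NH:2]2`. A class here gathers steps in which the same bonds change; in this step a carbon-carbon bond forms, an aromatic carbon-carbon bond becomes a double bond, two aromatic carbon-carbon bonds become single bonds and two aromatic carbon-nitrogen bonds become single bonds; its fellow members are steps that start from one molecule, from two public data sets, recomputed here. Of a structure only the changing bonds, and which of them have an atom in common, decide on membership; 9 non-hydrogen atoms is the largest member's size. The starting molecule is a pyrrole, a five-membered aromatic ring of four carbons and one nitrogen, and going round it the atoms run N2, C1, C3, C5, C6 and back to N2. N2 bears a hydrogen. C1 carries an amino group, C3 a hydroxyl group, and C5 and C6 a methyl group each. C1-C6 is the one bond to be made, and it joins the two ring carbons on either side of N2. No bond has to be broken outright; the rest of the work is changes of bond order. C3-C1 drops to a single bond. C6-C5 drops to a single bond. N2-C6 drops to a single bond, and so does N2-C1. C3-C5 rises to a double bond. The product has two rings sharing the new C1-C6 bond: a four-membered ring of C1, C3, C5 and C6, and a three-membered ring of C1, C6 and N2. C1 and C6 now each have four non-hydrogen neighbours, and the hydroxyl group stands on a carbon of the new double bond, which makes an enol. In this class one molecule passes through the saddle point; level, geometries and harmonic frequencies: B3LYP-D3(BJ)/def2-SVP, gas phase; both barriers count from the minimum at the reactant end of the path. The zero-point energy is the vibrational energy left at absolute zero; the saddle point's share less the starting point's is added to the electronic barrier. This step's barrier: 92.8 kcal/mol in electronic energy, 90.4 kcal/mol with zero-point energy; the correction is -2.4 kcal/mol. Four in five of 58 counted steps of the class show a correction from -2.9 kcal/mol to -1.6 kcal/mol, median -2.4 kcal/mol; this step's correction lies inside that range. To estimate a further step of this class, take 2.4 kcal/mol off its electronic barrier and expect to be within 0.8 kcal/mol, as for at least four in five counted steps. Checked on this step itself: 90.4 kcal/mol from the rule, 90.4 kcal/mol from the calculation, a distance of 0.0 kcal/mol, inside the margin.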